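I look at the drawing before anything else: `CC(=O)[CH:5]=[N+:9]=[N-:8].CCOC(=O)C[C:2]#[CH:4]>>CCOC(=O)C[C:2]1=[CH:4][N:8]=[N:9][C@H:5]1C(C)=O`. The forecaster thought of the acetyl group on C5 as something that would pull electron density from the carbon end of the diazo unit. That is where I begin too. The step drawn here, read from left to right, is a 1,3-dipolar cycloaddition of a diazo compound to an alkyne. Partner A is `CC(=O)[CH:5]=[N+:9]=[N-:8]`, which bears C5, N8 and N9, and partner B is `[CH:4]#[C:2]CC(=O)OCC`, which bears C2 and C4.

I read the atoms one at a time. C5 carries the acetyl group and a hydrogen, and it is joined to N9. N9 is joined to N8, the end nitrogen. C4 is the terminal carbon of the triple bond. C2 is the inner carbon, and it carries a methylene group with the ester group behind it. Two bonds form: C5-C2 and N8-C4. C5-N9 drops to a single bond, and C2-C4 drops from a triple to a double bond. These links close a ring of five atoms. That much is settled by the drawing, so I commit to it and move on.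

Now the forecast, step by step. The forecaster reasoned that partner A would react slowly with its acetyl group in place. It reasoned that one carbon would insulate the ester group from the alkyne. It expected partner B to bring little activation of its own. The forecaster assumed that a slow dipole and a plain alkyne would need a real climb. It also expected the loss of translational and rotational freedom to add an entropic penalty to the free-energy barrier. Then came the two new bonds. The forecaster mistook the nitrogen end for the nucleophilic end, which in a diazo compound is the carbon, and reasoned that this nitrogen would bond to the less hindered terminal carbon. It expected N8-C4 to be the shorter of the two at the transition state, with C5-C2 the longer. It judged that both new bonds would still be long at that point. It concluded that the transition state should be early.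

I turn to the calculation. What follows is free energy (low modes after Grimme, 1 atm) at ωB97M-V/def2-TZVP on geometries from B3LYP-D3(BJ)/def2-SVP in the gas phase, with each barrier counted from the separated molecules, wherever nothing else is named.

How high is the climb? One set of structures, the saddle point and the minima on both sides as optimised at B3LYP-D3(BJ)/def2-SVP, gives a barrier in free energy (low modes after Grimme, 1 atm) above the separated molecules in the gas phase of 25.9 kcal/mol at B3LYP-D3(BJ)/def2-SVP, 33.1 kcal/mol at B3LYP/6-31G(d), 28.5 kcal/mol at M06-2X/6-31G(d), 33.0 kcal/mol at M06-2X/def2-TZVP and 31.1 kcal/mol at ωB97M-V/def2-TZVP. The blind forecast of 25.0 kcal/mol for the barrier in free energy (low modes after Grimme, 1 atm) above the separated molecules at ωB97M-V/def2-TZVP//B3LYP-D3(BJ)/def2-SVP in the gas phase lies 6.1 kcal/mol under the calculated value.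

I want the balance of the whole step too. The calculation gives a reaction energy that comes to -34.6 kcal/mol between the separate, relaxed molecules of the two sides, in free energy (low modes after Grimme, 1 atm) at ωB97M-V/def2-TZVP//B3LYP-D3(BJ)/def2-SVP in the gas phase.

Next I check the frontier orbitals. The gap from the HOMO of partner B to the LUMO of partner A at B3LYP-D3(BJ)/def2-SVP, 5.3 eV, is smaller than the gap from the HOMO of partner A to the LUMO of partner B at B3LYP-D3(BJ)/def2-SVP, 6.9 eV.

I go to the saddle point itself. The optimised structure has C5-C2 at 2.25 Å at the transition state. The forecast of 2.38 Å for C5-C2 is 0.13 Å longer than the calculated value and counts as a hit. The nitrogen terminus gives N8-C4 at 2.20 Å. The forecast of 2.24 Å for N8-C4 is 0.04 Å longer than the calculated value and counts as a hit. In the finished ring I find C5-C2 at 1.49 Å at the product end of the path and N8-C4 at 1.42 Å.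

What does bending each molecule into the saddle geometry cost? The electronic distortion energy of partner B at B3LYP-D3(BJ)/def2-SVP in the gas phase, 11.4 kcal/mol, is smaller than that of partner A, 21.6 kcal/mol. Against that cost stands an electronic interaction energy of -22.2 kcal/mol between the two distorted partners at the transition state at B3LYP-D3(BJ)/def2-SVP in the gas phase.

Now I read the electrons. Bond orders are Wiberg bond orders in the IAO basis and charges are IAO charges, at B3LYP-D3(BJ)/def2-SVP. I take the new bonds. The bond order of C5-C2 at the transition state, 0.29, and that of N8-C4, 0.32, are about the same. The old bonds answer with C5-N9 with a bond order of 1.25 at the transition state, C2-C4 with a bond order of 2.52 and N9-N8 with a bond order of 2.28.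

Does charge move between the two molecules? Partner A has given up 0.04 e of charge at the transition state, and partner B has taken up 0.04 e of charge at the transition state.

How many stages does the path have? The path runs in one stage.

One question remains: how far have the new bonds come? C5-C2 has made 29% of its change in bond order at the transition state, and N8-C4 has made 28% of its change in bond order. On average the two forming bonds stand at 28% of their change in bond order. The blind forecast that the transition state would be early holds: this is an early transition state.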